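What could the forecaster see, and what not? It could see the drawn structures, the bonds that change, the level and the medium; it could see no number from the calculation. The drawing is this: `COC(OC)[C:1]1=[CH:6][CH:5]=[CH:3][C@@:9]1(C)[CH:7]=O>>COC(OC)[C@:1]1([CH:7]=O)[CH:6]=[CH:5][CH:3]=[C:9]1C`. As drawn, from left to right, this step is a [1,5]-sigmatropic shift of an acyl group around a cyclopentadiene ring.

What can be read off the drawing? The ring in the reactant has five carbons. C9 is its saturated carbon, and it carries the methyl group and the formyl group, whose carbon is C7. Next to C9 stands C1, which carries the dimethoxymethyl group. C7-C9 breaks and C7-C1 forms. C9-C3 rises to a double bond, as does C6-C5; C1-C6 drops to a single bond, as does C5-C3.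

From here the forecaster had to reason. The forecaster pictured a transition state where C7 would bridge C1 and C9. Both partial bonds should then be long and of similar length. The bond to C1 should be slightly the longer of the two, on account of the dimethoxymethyl group on that carbon. The forecaster reasoned that the carbonyl would make C7 a good acceptor of electron density from the diene, and that this would lower the barrier. The forecaster judged reactant and product to be nearly balanced. A balanced step with a bridging transition state should sit centrally along the path.

Before any length means anything, one has to know what kind of path this is. The path has a single stage, and the saddle point on it has a single imaginary frequency of 503i cm-1. Which motion does that mode carry? Of the stretching of the two forming and breaking bonds in the imaginary mode, C7-C1 makes up 47%.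

Where must the new bond end up? The path ends with C7-C1 measuring 1.54 Å at the product end of the path. What stands at the top of the path? The optimised structure has C7-C1 measuring 1.93 Å at the transition state. The forecast of 2.22 Å for C7-C1 was 0.29 Å too long.

The bond that breaks starts from C7-C9 measuring 1.53 Å at the reactant end of the path. The top of the path has C7-C9 measuring 1.92 Å at the transition state. The forecast of 2.14 Å for C7-C9 was 0.22 Å too long.

Lengths alone give no measure of progress, so bond orders have to be defined: the charges are IAO charges and the bond orders are of Wiberg's kind, in the IAO basis, at B3LYP-D3(BJ)/def2-SVP. The optimised structure carries C7-C1 with a bond order of 0.40 at the transition state and C7-C9 with a bond order of 0.41. What of the ring? One pair of its bonds has C9-C3 with a bond order of 1.32 and C6-C5 with a bond order of 1.44. The other pair has C1-C6 with a bond order of 1.32 and C5-C3 with a bond order of 1.44. How far has each changing bond come? C7-C1 has covered 43% of the way to its product bond order, and C7-C9 has covered 57% of the way to its product bond order. On average the two forming and breaking bonds stand at 50% of their change in bond order, and the calculation assigns a synchronicity of 0.86 at the transition state. The blind forecast that the transition state would be central holds: the saddle point is central.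

What remains is the energy. The setting, unless another is named: electronic energy, PBE0-D3(BJ)/def2-TZVP//B3LYP-D3(BJ)/def2-SVP, the gas phase, with a barrier measured from the reactant at its lowest located minimum. How do the two ends of the step compare? The balance comes out as a -0.3 kcal/mol reaction energy at PBE0-D3(BJ)/def2-TZVP//B3LYP-D3(BJ)/def2-SVP in the gas phase, in electronic energy, between the reactant and the product, each at its lowest located minimum.

How much does the medium matter? The barrier, counted from the reactant at its lowest located minimum, moves by 0.7 kcal/mol on the way from the gas phase into the SMD (solvation model based on density) continuum model of acetonitrile, at B3LYP-D3(BJ)/def2-SVP, in electronic energy: the two values count as about the same. For the other solvent, the barrier, counted from the reactant at its lowest located minimum, moves by 0.5 kcal/mol on the way from the gas phase into the SMD (solvation model based on density) continuum model of toluene, at B3LYP-D3(BJ)/def2-SVP, in electronic energy: the two values count as about the same.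

How high is the barrier, then, and how far do the methods spread? On the geometries optimised at B3LYP-D3(BJ)/def2-SVP, the saddle point's and those of the minima on both sides, the barrier in electronic energy above the reactant at its lowest located minimum in the gas phase comes to 25.1 kcal/mol at B3LYP-D3(BJ)/def2-SVP, 25.5 kcal/mol at M06-2X/6-311+G(d,p), 25.8 kcal/mol at M06-2X/def2-TZVP, 23.8 kcal/mol at PBE0-D3(BJ)/def2-SVP and 24.4 kcal/mol at PBE0-D3(BJ)/def2-TZVP. The blind forecast of 22.0 kcal/mol for the barrier in electronic energy above the reactant at its lowest located minimum at PBE0-D3(BJ)/def2-TZVP//B3LYP-D3(BJ)/def2-SVP in the gas phase was 2.4 kcal/mol too low.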